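The forecaster saw the drawn structures, the list of bonds that change, and the level and medium of the calculation; it saw no energy, no distance and no bond order. The case is the splitting of `C[N:3]([C:9](N)=O)[CH2:8][OH:2]` into `C[N:3]=[CH2:8]` and `N[C:9](=O)[OH:2]`. As drawn, N3 carries a methyl group, the carbonyl carbon C9 and the methylene carbon C8, and C8 carries the hydroxyl oxygen O2. Between reactant and products C9-O2 forms, N3-C9 breaks and C8-O2 breaks, while C8-N3 rises to a double bond. The four reacting atoms O2, C8, N3 and C9 make up a ring of four at the transition state, and O2 keeps its hydrogen on both sides of the equation.

From this the forecaster reasoned toward a barrier. It argued that a cyclic arrangement of four atoms should be costly, because the forming and breaking bonds could not line up well. The forecaster held that C9 would have to turn toward a tetrahedral arrangement while still bound to N3. No hydrogen is transferred, and the forecaster thought that nothing would therefore lighten the motion. Against these costs it expected some relief: the amino group on C9 should steady positive character developing there, and the lone pair on N3 should stand ready for the new double bond to C8 and should help O2 to leave. The forecaster concluded that the barrier would be that of an ordinary four-centre process.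

For the geometry, the forecaster pictured the new bond from C9 to O2 as partly made and the bond from N3 to C9 as stretched but still present. It judged that this balance of partly formed and partly broken bonds should give a central transition state.

Now the saddle point itself. The calculation gives C9-O2 at 1.76 Å and N3-C9 at 1.70 Å and C8-O2 at 1.99 Å at the transition state. A statement of definitions is needed at this place: bond orders are Wiberg bond orders in the IAO basis and charges are IAO charges, at B3LYP-D3(BJ)/def2-SVP on the data set's geometries. In these terms the calculation gives a C9-O2 bond order of 0.51 at the transition state and an N3-C9 bond order of 0.60, and beside them a C8-O2 bond order of 0.37 and a C8-N3 bond order of 1.51. On how far each of the two bonds at C9 has come: C9-O2 stands at 49% of its change in bond order, and N3-C9 stands at 47% of its change in bond order. For the third bond, C8-O2 stands at 62% of its change in bond order. Over the set, on average the three forming and breaking bonds stand at 53% of their change in bond order, and the calculation gives a synchronicity of 0.92 at the transition state. The charges in the ring come out as 0.55 e on C9 at the transition state and -0.60 e on O2, with -0.23 e on N3 and 0.02 e on C8.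

The question of height remains, and it needs a convention: what follows is electronic energy at B3LYP-D3/TZVP in the gas phase wherever nothing else is named, with each barrier counted from the reactant as the data set optimised it on its own. The energies are the RGD1 data set's own, at B3LYP-D3/TZVP; the set assigned the saddle point to this reaction with a trained classifier and reports no path followed from it at a DFT level; bond orders and charges are ours, at B3LYP-D3(BJ)/def2-SVP on the data set's geometries. The calculation gives a barrier of 69.6 kcal/mol in electronic energy at B3LYP-D3/TZVP in the gas phase (above the reactant as the data set optimised it on its own). For the two sides of the equation it gives a reaction energy of 22.5 kcal/mol in electronic energy at B3LYP-D3/TZVP in the gas phase (between the molecules of the two sides, each as the data set optimised it on its own). The back reaction, in which imine and carbamic acid recombine, has a 47.1 kcal/mol reverse barrier in electronic energy at B3LYP-D3/TZVP in the gas phase (above the separate products, each as the data set optimised it on its own).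

The verdicts are taken item by item, geometry before energy. On the forming bond, the blind forecast of 1.85 Å for C9-O2 at the transition state came out 0.09 Å too long, which counts as a hit. On the breaking bond at the same carbon, the forecast of 1.75 Å for N3-C9 came out 0.05 Å too long, which counts as a hit. On the character of the saddle point, the blind forecast that the transition state would be central holds: the saddle point is central. On the height, the blind forecast of 44.0 kcal/mol for the barrier in electronic energy at B3LYP-D3/TZVP in the gas phase (above the reactant as the data set optimised it on its own) came out 25.6 kcal/mol too low.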